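`C[Se@@:9](=[O:7])[CH2:2]/[CH:8]=[CH:3]/c1ccccc1`

C3-O7 has to be made and C2-Se9 has to be broken in `C[Se@@:9](=[O:7])[CH2:2]/[CH:8]=[CH:3]/c1ccccc1>>C[Se:9][O:7][C@@H:3](c1ccccc1)[CH:8]=[CH2:2]`.

The step drawn here, read from left to right, is a [2,3]-sigmatropic rearrangement of an allylic sulfoxide or selenoxide (the Mislow-Evans type).

What is the reactant? It is a selenoxide. Se9 carries a methyl group, a double bond to O7 and a single bond to C2, and its configuration is drawn as defined. C2 is a methylene carbon that joins Se9 to C8. C8 and C3 share a double bond, each of them bears one hydrogen, and C3 also bears a phenyl ring. Across that double bond, the phenyl ring and C2 stand trans as drawn.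

Which atoms take part in the change? Five of them do: O7, Se9, C2, C8 and C3. At the saddle point the reacting atoms form a ring of five atoms. The methyl group stays on Se9 and the phenyl ring stays on C3.

What happens to the other three bonds among these atoms? C8-C2 rises to a double bond. C3-C8 drops to a single bond. Se9-O7 drops to a single bond, and O7 is bonded to Se9 on both sides of the arrow.

What is new in the product? C3 now bears O7, the phenyl ring, a hydrogen and C8, and it is a stereocentre as drawn. Se9 now has two neighbours, the methyl group and O7, and no configuration is drawn at it. C2 is now a terminal methylene end.

Electronic energies in the gas phase, barriers from the reactant at its lowest located minimum; both levels on geometries from B3LYP-D3(BJ)/def2-SVP. This step's barrier reads 8.3 kcal/mol at B3LYP-D3(BJ)/def2-SVP and 16.3 kcal/mol at ωB97M-V/def2-TZVP, a move by +8.0 kcal/mol. Among the 99 steps of its class computed alike the median move is +12.1 kcal/mol; between +7.3 kcal/mol and +13.6 kcal/mol lie eight of ten: this step lies inside that span. In eight of ten or more of these steps the class's median, added to the barrier at B3LYP-D3(BJ)/def2-SVP, gave the barrier at ωB97M-V/def2-TZVP to within 4.8 kcal/mol: on a next step of the class computed alike allow for that much. For this step too the sum came within the allowance: 20.4 kcal/mol, 4.1 kcal/mol from its barrier at ωB97M-V/def2-TZVP; without the median added the miss is 8.0 kcal/mol; this step is one of the 99 steps counted.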